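`[CH3:5][OH:1].FC[CH:6]=[O:2]>>[CH2:5]=[O:1].FC[CH2:6][OH:2]`

`[CH3:5][OH:1].Fc1cccc(C[CH:6]=[O:2])c1>>[CH2:5]=[O:1].Fc1cccc(C[CH2:6][OH:2])c1`

Taken from left to right as drawn, the one reaction is an uncatalysed transfer of two hydrogens from an alcohol to a carbonyl group and so is the other.

Both reactions use the same alcohol, methanol, and both give the same small carbonyl compound, formaldehyde, which keeps C5 and O1 as its carbon and oxygen. On the left-hand side of each reaction, methanol stands beside an aldehyde with C6 as its carbonyl carbon and O2 as its carbonyl oxygen. On the right-hand side, formaldehyde stands beside a primary alcohol, with C6 now as the carbinol carbon and O2 as its hydroxyl oxygen. In both members, the right-hand side has two bonds that the left-hand side lacks, H5-C6 and H1-O2, and two bonds of the left-hand side are gone, H5-C5 and O1-H1. C5-O1 rises to a double bond, and C6-O2 drops to a single bond.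

One group differs. The methylene carbon next to C6 carries a fluorine atom in the fluoro member and a 3-fluorophenyl group in the 3-fluorophenyl member. On both sides, that group sits next to C6, on a carbon whose bonds are drawn unchanged, and it belongs to the aldehyde on the left and to the alcohol on the right. In the 3-fluorophenyl member, the fluorine stands on the ring, two ring bonds from the carbon that carries the methylene.

A difference of 1.0 kcal/mol or less is too close to call; above that, the lower reaction energy is the more negative or less positive one; one definition serves both members: right-hand side less left-hand side, taken between the separate, relaxed molecules of the two sides; the four numbers rest on the structures optimised in the gas phase; neither the kind of energy nor the level changes: each number is an electronic reaction energy at B3LYP-D3(BJ)/def2-SVP.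

For the reaction energy in the gas phase the calculation returns 0.1 kcal/mol for the fluoro member and 2.5 kcal/mol for the 3-fluorophenyl member; the two differ by 2.4 kcal/mol, with the fluoro member the lower.

In a conductor-like polarizable continuum model of toluene, 0.4 kcal/mol is computed as the reaction energy of the fluoro member, 3.1 kcal/mol as that of the 3-fluorophenyl member; the two differ by 2.7 kcal/mol, with the fluoro member the lower.

On paper, the 3-fluorophenyl member's reaction forwards and the fluoro member's backwards add up to an exchange, whose energy is the 3-fluorophenyl member's reaction energy less the fluoro member's.

Between the gas phase and the conductor-like model of toluene the shifts in reaction energy are +0.3 kcal/mol for the fluoro member, +0.6 kcal/mol for the 3-fluorophenyl member; the difference was +2.4 kcal/mol and becomes +2.7 kcal/mol: a change of 0.3 kcal/mol.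

From 215 reactions of this class 242 pairs were formed and counted: a reaction energy shifts by 0.5 kcal/mol in the median, a difference by 0.3 kcal/mol (sizes only); eight in ten differences change by 0.6 kcal/mol at most; ranking is possible in the gas phase for 153 pairs: in the conductor-like model of toluene the ranking comes out the same in 146, opposite in none, too close to call in 7; this pair is part of that count.

Looking ahead to the next pair of this class, the difference in the conductor-like model of toluene can be put equal to the one in the gas phase, a rule that is off by 0.6 kcal/mol or less eight times out of ten; the lower member stays the lower in 146 of 153 pairs that can be ranked; the 0.3 kcal/mol of a difference compares with 0.5 kcal/mol for a reaction energy on its own: larger, though not double; whether the continuum model is right in itself, these counts do not say.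

Carried over unchanged, this pair's difference would be off by 0.3 kcal/mol, within the 0.6 kcal/mol allowed; and the fluoro member keeps the lower reaction energy from the gas phase to the conductor-like model of toluene.

How often such an estimate holds was counted on some computed cases of the class; for further cases it may hold less often.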